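Two new bonds have to be made in `C[C:5](c1ccccc1)=[N+:6]=[N-:1].c1coc([C:8]#[CH:9])n1>>C[C@:5]1(c2ccccc2)[N:6]=[N:1][CH:9]=[C:8]1c1ncco1`: C5-C8 and N1-C9. No atom leaves either partner. C5-N6 drops to a single bond. C8-C9, a triple bond on the left, is a double bond on the right.

Which atom ends up where? C5, the diazo carbon, carries a methyl group and a phenyl group, and in the product it also holds C8, the alkyne carbon that bears the oxazole ring. N1, the terminal nitrogen with the formal negative charge, ends up on C9, the alkyne carbon that bears the hydrogen. So C5, N6, N1, C9 and C8 make up a five-membered ring, and the formal charges on N6 and N1 are gone from the drawing.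

The step drawn here, read from left to right, is a 1,3-dipolar cycloaddition of a diazo compound to an alkyne.

The saddle point of this step and the minima on both sides were optimised at B3LYP-D3(BJ)/def2-SVP, and every other level here is a single point on those structures. Two questions stand open. How high is the barrier at each level, and how far does each number lie from the one at the level of the geometry?

Take the geometry's own level to begin with. Unless something else is named, an energy here is an electronic energy at B3LYP-D3(BJ)/def2-SVP in the gas phase and a barrier is counted from the separated molecules. On that footing the step has a barrier that comes to 6.3 kcal/mol above the separated molecules, in electronic energy at B3LYP-D3(BJ)/def2-SVP in the gas phase.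

What do the single points give? Two of the levels share one basis set, and the step has a barrier that comes to 15.0 kcal/mol above the separated molecules, in electronic energy at B3LYP/6-31G(d)//B3LYP-D3(BJ)/def2-SVP in the gas phase. The partner on that basis set assigns it a barrier that comes to 5.0 kcal/mol above the separated molecules, in electronic energy at B3LYP-D3(BJ)/6-31G(d)//B3LYP-D3(BJ)/def2-SVP in the gas phase. Two levels on a further basis set remain. One of them assigns the step a barrier that comes to 12.7 kcal/mol above the separated molecules, in electronic energy at M06-2X/def2-TZVP//B3LYP-D3(BJ)/def2-SVP in the gas phase. The other assigns it a barrier that comes to 10.1 kcal/mol above the separated molecules, in electronic energy at ωB97M-V/def2-TZVP//B3LYP-D3(BJ)/def2-SVP in the gas phase.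

And the reaction energy, from the two separate reactants to the ring product? The geometry's own level has a reaction energy of -55.2 kcal/mol between the separate, relaxed molecules of the two sides, in electronic energy at B3LYP-D3(BJ)/def2-SVP in the gas phase. The two levels on the first basis set give a reaction energy of -49.5 kcal/mol between the separate, relaxed molecules of the two sides, in electronic energy at B3LYP/6-31G(d)//B3LYP-D3(BJ)/def2-SVP in the gas phase and a reaction energy of -58.8 kcal/mol between the separate, relaxed molecules of the two sides, in electronic energy at B3LYP-D3(BJ)/6-31G(d)//B3LYP-D3(BJ)/def2-SVP in the gas phase. The two on the further basis set give a reaction energy of -52.2 kcal/mol between the separate, relaxed molecules of the two sides, in electronic energy at M06-2X/def2-TZVP//B3LYP-D3(BJ)/def2-SVP in the gas phase and a reaction energy of -58.3 kcal/mol between the separate, relaxed molecules of the two sides, in electronic energy at ωB97M-V/def2-TZVP//B3LYP-D3(BJ)/def2-SVP in the gas phase.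

That leaves the second question, the distance of each barrier from the one at the level of the geometry, taken in the same order of levels. For the first single point, in electronic energy in the gas phase, the change from B3LYP-D3(BJ)/def2-SVP to B3LYP/6-31G(d)//B3LYP-D3(BJ)/def2-SVP raises the barrier, counted from the separated molecules, by 8.7 kcal/mol. For its partner on that basis set, in electronic energy in the gas phase, the change from B3LYP-D3(BJ)/def2-SVP to B3LYP-D3(BJ)/6-31G(d)//B3LYP-D3(BJ)/def2-SVP lowers the barrier, counted from the separated molecules, by 1.3 kcal/mol. On the further basis set, in electronic energy in the gas phase, the change from B3LYP-D3(BJ)/def2-SVP to M06-2X/def2-TZVP//B3LYP-D3(BJ)/def2-SVP raises the barrier, counted from the separated molecules, by 6.4 kcal/mol. And for the remaining single point, in electronic energy in the gas phase, the change from B3LYP-D3(BJ)/def2-SVP to ωB97M-V/def2-TZVP//B3LYP-D3(BJ)/def2-SVP raises the barrier, counted from the separated molecules, by 3.8 kcal/mol.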